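Let us put the bonds on the board, reading them from the reaction as drawn: `N#Cc1ccc([N:3]=[N+:9]=[N-:5])cc1.FC(F)(F)C[C:8]#[CH:6]>>N#Cc1ccc(-[n:3]2[n:9][n:5][cH:6][c:8]2CC(F)(F)F)cc1`. N3-C8 forms and N5-C6 forms, and those are the two new bonds; the drawing shows no atom leaving either molecule. C8 carries the methylene end that leads to the trifluoromethyl group, C6 carries the hydrogen of the alkyne, and N3 carries the benzene ring with its cyano group. C8-C6 is a triple bond on the left and a ring bond on the right, and N9-N5 also stands inside the ring on the right. In the product we count a five-membered ring: N3, N9, N5, C6 and C8.

The step drawn here, read from left to right, is a 1,3-dipolar cycloaddition of an azide to an alkyne.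

Now we ask our questions about this one saddle point. How high does it stand? What energy separates the two sides of the step? And when we keep the geometries and change the level, what does each number come to, and what is the shift?

We find the saddle point and the minima on both sides by optimising at B3LYP-D3(BJ)/def2-SVP; each other level on our board is a single point on those geometries. Unless something else is named, barriers are counted from the separated molecules and given in electronic energy, in the gas phase, at B3LYP-D3(BJ)/def2-SVP. We begin with the level of the geometry, where the step has a barrier that comes to 13.8 kcal/mol in electronic energy above the separated molecules at B3LYP-D3(BJ)/def2-SVP in the gas phase. For the whole step, left to right, the calculation finds a reaction energy that comes to -70.7 kcal/mol in electronic energy between the separate, relaxed molecules of the two sides at B3LYP-D3(BJ)/def2-SVP in the gas phase.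

Let us write up a second level, whose single point gives the step a barrier that comes to 18.3 kcal/mol in electronic energy above the separated molecules at M06-2X/6-31G(d)//B3LYP-D3(BJ)/def2-SVP in the gas phase. The step as a whole now carries a reaction energy that comes to -75.8 kcal/mol in electronic energy between the separate, relaxed molecules of the two sides at M06-2X/6-31G(d)//B3LYP-D3(BJ)/def2-SVP in the gas phase. For this saddle point, going from B3LYP-D3(BJ)/def2-SVP to M06-2X/6-31G(d)//B3LYP-D3(BJ)/def2-SVP, in electronic energy in the gas phase, raises the barrier, counted from the separated molecules, by 4.5 kcal/mol.

With the third level on our board, again a single point on the geometries from the optimisation, the step has a barrier that comes to 14.1 kcal/mol in electronic energy above the separated molecules at PBE0-D3(BJ)/def2-SVP//B3LYP-D3(BJ)/def2-SVP in the gas phase. The whole step, left to right, has a reaction energy that comes to -79.3 kcal/mol in electronic energy between the separate, relaxed molecules of the two sides at PBE0-D3(BJ)/def2-SVP//B3LYP-D3(BJ)/def2-SVP in the gas phase. For this saddle point once more, going from B3LYP-D3(BJ)/def2-SVP to PBE0-D3(BJ)/def2-SVP//B3LYP-D3(BJ)/def2-SVP, in electronic energy in the gas phase, moves the barrier, counted from the separated molecules, by 0.3 kcal/mol: the two values count as about the same. Outside that comparison, ωB97M-V/def2-TZVP, which benchmarks usually find more accurate, gives this step a barrier of 20.3 kcal/mol and a reaction energy of -70.1 kcal/mol on the same geometries.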